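`C=C/[CH:4]=[N+:6](/C)[O-:7].COC[N:9]=[CH2:2]`

Grant nothing yet beyond what the drawing shows. One partner is a nitrone. C4 carries a vinyl group and one hydrogen and is double-bonded to N6; N6 bears a methyl group and the formal positive charge; O7, attached to N6, bears the formal negative charge. The other partner is an imine. Its carbon, C2, is a bare methylene end, and its nitrogen, N9, carries the methoxymethyl group. That group's oxygen is one carbon removed from N9, so it is no reacting atom. The reaction as drawn is `C=C/[CH:4]=[N+:6](/C)[O-:7].COC[N:9]=[CH2:2]>>C=C[C@H:4]1[N:6](C)[O:7][N:9](COC)[CH2:2]1`. As drawn, from left to right, this step is a 1,3-dipolar cycloaddition of a nitrone to an imine. This way round is computed here as a rival to the other one; whether partners of these two kinds take it in an experiment is not said here.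

Read the labels with care. C4 binds C2 and O7 binds N9, so two bonds form and a ring of five atoms closes: C4, N6, O7, N9 and C2. C4-N6 drops to a single bond, and C2-N9 drops to a single bond. The drawn ring places O7 between the two nitrogens, N6 and N9. The vinyl group stays on C4, the methyl group on N6 and the methoxymethyl group on N9.

A sceptic fixes the terms before accepting any figure. Unless something else is named, an energy here is an electronic energy at B3LYP-D3(BJ)/def2-SVP in the gas phase, and a barrier is counted from the complex of the two partners. By bond order is meant the Wiberg bond order in the IAO basis.

How do C4 and C2 stand, and O7 and N9, near the start of the stretch in question? 3% into the stretch of the path in which the bonds change, the electronic energy at B3LYP-D3(BJ)/def2-SVP in the gas phase stands at 8.1 kcal/mol above the complex of the two partners; C4-C2 is 2.60 Å long (bond order 0.06), O7-N9 is 2.51 Å long (0.04).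

Where, then, does the transition state lie? The transition state comes at 58% of the stretch of the path in which the bonds change. And how far have the bond changes come there? Judged by how far the bond changes have come at the transition state, 52% on average (under 40% early, over 60% late), the transition state is central; the per cent of the stretch says where it lies on the way, which is another measure. How high is that point? The calculation gives a barrier of 28.2 kcal/mol in electronic energy above the complex of the two partners at B3LYP-D3(BJ)/def2-SVP in the gas phase. Beside it stands a barrier of 30.0 kcal/mol in electronic energy above the complex of the two partners at ωB97M-V/def2-TZVP//B3LYP-D3(BJ)/def2-SVP in the gas phase.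

The transition state has the exo shape, with the methoxymethyl group on N9 pointing away from the dipole's middle atom, N6. The path has a single stage.

And beyond the transition state, what has become of C4-C2 and O7-N9? 74% into the stretch of the path in which the bonds change, the electronic energy at B3LYP-D3(BJ)/def2-SVP in the gas phase stands at 25.6 kcal/mol above the complex of the two partners; C4-C2 is 1.69 Å long (bond order 0.80), O7-N9 is 1.95 Å long (0.53). At 74% of that stretch the path is not yet at its end: the energy there lies 9.3 kcal/mol above the minimum at the product end of the path. The calculation puts a reaction energy of 16.3 kcal/mol in electronic energy between the minima at the two ends of the path at B3LYP-D3(BJ)/def2-SVP in the gas phase.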